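`CC[CH:2]=[C:4]=O.CC(C(C)C)=[C:8]=[O:3]`

We start with the bonds C2-C8, C4-O3, C2-C4 and C8-O3, so here is the reaction that changes them: `CC[CH:2]=[C:4]=O.CC(C(C)C)=[C:8]=[O:3]>>CC[C@@H:2]1[C:4](=O)[O:3]/[C:8]1=C(\C)C(C)C`. What do you have to make? C2, the carbon that carries the ethyl group, must bond to C8, and O3, the oxygen on C8, must bond to C4. So C2-C8 forms and C4-O3 forms. What do you have to give up? Nothing breaks outright: C2-C4 drops to a single bond, and C8-O3 drops to a single bond. Count the ring in the product and you find four atoms: C2, C4, O3 and C8. C4 keeps its carbonyl oxygen, and C8 keeps a double bond to the carbon that bears the methyl and isopropyl groups.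

As drawn, from left to right, this step is a [2+2] cycloaddition of two ketenes to a 4-alkylidene beta-lactone (the diketene type).

Where does the calculation locate this step? The saddle point and the minima on both sides were optimised at B3LYP-D3(BJ)/def2-SVP in the gas phase, and every other level here is a single point on those geometries. That leaves you three questions. How high is the barrier, how large is the reaction energy, and how far do these numbers differ from level to level?

What follows is electronic energy at B3LYP-D3(BJ)/def2-SVP in the gas phase wherever nothing else is named, with each barrier counted from the separated molecules. For the climb from the two ketenes to the saddle point, the calculation gives a barrier of 17.2 kcal/mol in electronic energy above the separated molecules at B3LYP-D3(BJ)/def2-SVP in the gas phase. For the step as a whole, it finds a reaction energy of -34.4 kcal/mol in electronic energy between the separate, relaxed molecules of the two sides at B3LYP-D3(BJ)/def2-SVP in the gas phase.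

Now take a second level, on those same optimised structures. What does the climb come to now? This single point yields a barrier of 20.8 kcal/mol in electronic energy above the separated molecules at M06-2X/6-311+G(d,p)//B3LYP-D3(BJ)/def2-SVP in the gas phase. Beside it stands a reaction energy of -33.2 kcal/mol in electronic energy between the separate, relaxed molecules of the two sides at M06-2X/6-311+G(d,p)//B3LYP-D3(BJ)/def2-SVP in the gas phase. And the shift? In electronic energy in the gas phase, the change from B3LYP-D3(BJ)/def2-SVP to M06-2X/6-311+G(d,p)//B3LYP-D3(BJ)/def2-SVP raises the barrier, counted from the separated molecules, by 3.5 kcal/mol.

One level remains, again as single points. What do you get for the climb here? The calculation returns a barrier of 18.8 kcal/mol in electronic energy above the separated molecules at ωB97X-D/def2-SVP//B3LYP-D3(BJ)/def2-SVP in the gas phase. For the whole step, you read a reaction energy of -40.5 kcal/mol in electronic energy between the separate, relaxed molecules of the two sides at ωB97X-D/def2-SVP//B3LYP-D3(BJ)/def2-SVP in the gas phase. What is the shift this time? In electronic energy in the gas phase, the change from B3LYP-D3(BJ)/def2-SVP to ωB97X-D/def2-SVP//B3LYP-D3(BJ)/def2-SVP raises the barrier, counted from the separated molecules, by 1.6 kcal/mol.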